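In `C[c:9]1[n:5][n:8][cH:4][n:1][n:10]1.C[C:3](C(F)(F)F)=[CH2:6]>>C[C@@:9]12[N:5]=[N:8][C@@H:4]([N:1]=[N:10]1)[C@:3](C)(C(F)(F)F)[CH2:6]2` two bonds have to be made, C9-C6 and C4-C3, and none has to be broken outright. The seven remaining changes are changes of bond order within the two partners. The six-membered tetrazine ring of `C[c:9]1[n:5][n:8][cH:4][n:1][n:10]1` holds two carbons, C9, which bears the methyl group, and C4, which bears the hydrogen. They are linked through N5 and N8 on one side of the ring and through N10 and N1 on the other. In the alkene `[CH2:6]=[C:3](C)C(F)(F)F` the double bond joins C6, a methylene end, to C3, which bears a methyl group and a trifluoromethyl group. The methylene end C6 bonds to C9 and C3 bonds to C4, so the two alkene carbons span the ring from one ring carbon to the other. C6-C3 drops to a single bond. Each of the four carbon-nitrogen ring bonds touches C9 or C4, the two atoms that gain a new bond: C9-N5, C9-N10, N8-C4 and N1-C4 each drops to a single bond. The two remaining ring bonds stand between nitrogens, and N5-N8 and N10-N1 each rises to a double bond. The product `C[C@@:3]1(C(F)(F)F)[CH2:6][C@:9]2(C)[N:5]=[N:8][C@H:4]1[N:1]=[N:10]2` is bicyclic, with C9 and C4 as its bridgeheads, each bearing four single bonds. Three bridges of two atoms join them: N5 and N8, N10 and N1, C6 and C3. C3 ends up bonded to four carbons, and no atom leaves either partner in this step. How high is the barrier to reach that bicyclic product?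

No structure was relaxed in a solvent: each number there rests on single points at the gas-phase geometries and is set against the gas phase; energies are electronic, at B3LYP-D3(BJ)/def2-SVP, the barrier counted from the complex of the two partners; 0.5 kcal/mol or less counts as about the same. For this step the calculation finds a barrier of 19.1 kcal/mol in the gas phase. In acetonitrile the conductor-like model lowers the barrier by 1.3 kcal/mol and SMD lowers it by 0.4 kcal/mol: the second counts as about the same as in the gas phase. In toluene the conductor-like model lowers the barrier by 0.6 kcal/mol and SMD raises it by 0.9 kcal/mol. Of the two solvents in the conductor-like model, acetonitrile gives the lower barrier, by 0.7 kcal/mol. Charges are IAO charges. The labelled atoms are the six atoms of the tetrazine ring, C9, N5, N8, C4, N1 and N10, and the two alkene carbons, C3 and C6; at them C9-C6 and C4-C3 form, C6-C3 and the four carbon-nitrogen ring bonds drop to single bonds, and N5-N8 and N10-N1 rise to double bonds. At the transition state the labelled atoms bear about as much charge, signs aside, as at the reactant end of the path. In every 100 steps computed alike whose labelled atoms bear about as much charge, signs aside, at the transition state, acetonitrile in the conductor-like model lowers the barrier in 54, raises it in 13 and leaves it about the same in 33: this step belongs to the 54 with the lower barrier; in SMD acetonitrile leaves this step's barrier about the same.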